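Notes to self on this one, for the re-read. Start at the reactant end of the path, every bond as drawn on the left: `C/[CH:8]=[CH:3]/CO.CC(C)[C:7](=[O:9])[O:6][OH:10]>>C[C@H:8]1[C@H:3](CO)[O:10]1.CC(C)[C:7]([OH:9])=[O:6]`. The step drawn here, read from left to right, is an epoxidation of an alkene by a peracid (the Prilezhaev reaction).

Take the left side partner by partner. The alkene `C/[CH:8]=[CH:3]/CO` has its double bond between C8 and C3; C8 carries a methyl group and C3 a hydroxymethyl group. The peracid `CC(C)[C:7](=[O:9])[O:6][OH:10]` has an isopropyl group on C7, and C7 is joined to O9 by a double bond and to O6 by a single one. O6 is bound to O10, and O10 holds H10.

Now the right side. The first product has a three-membered ring made of two carbons and one oxygen. That oxygen is O10, bridging C8 and C3. The other product, `CC(C)[C:7]([OH:9])=[O:6]`, has the former H10 on O9. C7 keeps both of its oxygens, and on this side O6 is the one with the double bond.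

So C8-O10, C3-O10 and H10-O9 are new bonds, while O10-H10 and O10-O6 break. Three bonds form and two break in the same step. C8-C3 drops to a single bond, O6-C7 rises to a double bond, and C7-O9 drops to a single bond.

Energies next, and one convention: what follows is electronic energy at B3LYP-D3(BJ)/def2-SVP in the gas phase, with each barrier counted from the complex of the two partners, wherever nothing else is named. By bond order is meant the Wiberg bond order in the IAO basis, by charge the IAO charge.

O10 is the atom to look at on the way up. The point at 23% of the stretch of the path in which the bonds change has an electronic energy at B3LYP-D3(BJ)/def2-SVP in the gas phase of 14.9 kcal/mol above the complex of the two partners, with 2.23 Å for C8-O10 (bond order 0.16), 2.29 Å for C3-O10 (0.15), 1.65 Å for H10-O9 (0.13), 1.00 Å for O10-H10 (0.72), 1.69 Å for O10-O6 (0.70). The bonds to keep in view from here are C8-O10 and C3-O10.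

Where does the transition state lie? 40% of the stretch of the path in which the bonds change lies before the transition state. The saddle point comes with a 16.9 kcal/mol barrier in electronic energy above the complex of the two partners at B3LYP-D3(BJ)/def2-SVP in the gas phase. Right beside it goes a 26.2 kcal/mol barrier in electronic energy above the complex of the two partners at ωB97M-V/def2-TZVP//B3LYP-D3(BJ)/def2-SVP in the gas phase.

How far have the bonds got by then, on average? The several forming and breaking bonds have made 27% of their change in bond order at the transition state, on average: by that measure (under 40% early, over 60% late) it is early; where it lies on the way, in per cent of the stretch, is another measure. At that saddle point, which of the two new bonds on O10 has come further? At the transition state, C8-O10 and C3-O10 are about equally far along. And how does the breaking bond O10-O6 stand against O10-H10 there? O10-O6 is further along than O10-H10 at the transition state.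

Do the bonds change together or one after the other? Along the path O10-O6 changes before H10-O9. Along the path H10-O9 and O10-H10 change together. Along the path the bonds change in one stage.

By what stretch of the path does O10-O6 reach the middle of its change? O10-O6 has made half of its change by 43% of the stretch of the path in which the bonds change. And O10-H10? O10-H10 has made half of its change by 81% of that stretch.

The next place to look is H10, between O10 and O9. The point at 74% of the stretch of the path in which the bonds change has an electronic energy at B3LYP-D3(BJ)/def2-SVP in the gas phase of 6.4 kcal/mol above the complex of the two partners, with 1.78 Å for C8-O10 (bond order 0.62), 1.83 Å for C3-O10 (0.60), 1.43 Å for H10-O9 (0.31), 1.12 Å for O10-H10 (0.55), 2.13 Å for O10-O6 (0.16). From the point at 74% of that stretch the energy has 67.3 kcal/mol yet to fall to the minimum at the product end of the path. The step has a reaction energy of -60.9 kcal/mol in electronic energy between the minima at the two ends of the path at B3LYP-D3(BJ)/def2-SVP in the gas phase.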